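`O=[CH:1][c:3]1[n:8]cn[o:9]1`

A: Begin with the ring in which the bonds change. At the saddle point the reacting atoms C1, C3 and O9 form a ring of three atoms.
B: Show me the reactant, so that I can place them.
A: It is `O=[CH:1][c:3]1[n:8]cn[o:9]1`. C3 is a ring carbon, bonded to N8 and to O9 within the five-membered ring, and it carries the formyl carbon C1 outside the ring.
B: And the product?
A: It is `O=[CH:1][O:9]N=C[N+:8]#[C-:3]`. The formyl group now hangs on O9. C3 is left as a terminal carbon with a formal negative charge, held by N8 alone, and N8 bears the formal positive charge.
B: Then list the bonds.
A: C1-O9 forms. C1-C3 breaks. C3-O9 breaks, and so the five-membered ring opens into a chain.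
B: So the formyl group passes from the carbon to the neighbouring oxygen, and that carbon gives up two of its three partners. What does it keep?
A: Only N8, drawn with a triple bond to it in the product.
B: Two bonds are lost and one is made in a single step. How high is the saddle point, and where do the two ends of the path lie against each other?
A: A convention comes before any energy: the level is B3LYP-D3(BJ)/def2-SVP in the gas phase and the energies are given in electronic energy, unless something else is named; a barrier is counted from the minimum at the reactant end of the path.
B: Good. On the geometry's own level, then?
A: For the climb the calculation gives a barrier of 71.2 kcal/mol in electronic energy above the minimum at the reactant end of the path at B3LYP-D3(BJ)/def2-SVP in the gas phase. Between the ends it gives a reaction energy of 33.0 kcal/mol in electronic energy between the minima at the two ends of the path at B3LYP-D3(BJ)/def2-SVP in the gas phase.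
B: The saddle point and both minima stay as optimised, and the other levels are single points on them. How much does the number move with the next functional?
A: The calculation gives a barrier of 78.2 kcal/mol in electronic energy above the minimum at the reactant end of the path at M06-2X/def2-TZVP//B3LYP-D3(BJ)/def2-SVP in the gas phase. As for the difference, going from B3LYP-D3(BJ)/def2-SVP to M06-2X/def2-TZVP//B3LYP-D3(BJ)/def2-SVP, in electronic energy in the gas phase, raises the barrier, counted from the minimum at the reactant end of the path, by 6.9 kcal/mol.
B: And its reaction energy?
A: There the calculation gives a reaction energy of 31.5 kcal/mol in electronic energy between the minima at the two ends of the path at M06-2X/def2-TZVP//B3LYP-D3(BJ)/def2-SVP in the gas phase.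
B: What of the third functional?
A: The calculation gives a barrier of 78.5 kcal/mol in electronic energy above the minimum at the reactant end of the path at ωB97M-V/def2-TZVP//B3LYP-D3(BJ)/def2-SVP in the gas phase, along with a reaction energy of 33.5 kcal/mol in electronic energy between the minima at the two ends of the path at ωB97M-V/def2-TZVP//B3LYP-D3(BJ)/def2-SVP in the gas phase.
B: And its shift against the starting level?
A: Here, going from B3LYP-D3(BJ)/def2-SVP to ωB97M-V/def2-TZVP//B3LYP-D3(BJ)/def2-SVP, in electronic energy in the gas phase, raises the barrier, counted from the minimum at the reactant end of the path, by 7.3 kcal/mol.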